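`Fc1cc(F)cc([C:7]([CH2:6][O:8][CH:9]=[CH2:4])=[CH2:1])c1`

Two bonds carry the step: C4-C1 forms and O8-C6 breaks. In the reactant `Fc1cc(F)cc([C:7]([CH2:6][O:8][CH:9]=[CH2:4])=[CH2:1])c1` the atoms lie in one chain. C1 is the methylene end of the alkene at C7, the carbon that also bears the difluorophenyl ring. C7 is joined to the methylene C6, C6 to the ether oxygen O8, O8 to C9, and C9 to the vinyl end C4. Joining the chain's two ends while the link in its middle opens moves every multiple bond along by one place. C9-O8 rises to a double bond and C6-C7 rises to a double bond. C4-C9 drops to a single bond, and C7-C1 drops to a single bond. The product `Fc1cc(F)cc([C:7](=[CH2:6])[CH2:1][CH2:4][CH:9]=[O:8])c1` is therefore an aldehyde whose carbonyl carbon C9 is tied through C4 and C1 to C7, with C6 now the methylene end of the alkene.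

At the saddle point the reacting atoms form a ring of six atoms in a chair shape. The saddle point and the minima on both sides were optimised at B3LYP-D3(BJ)/def2-SVP, and the two other levels are single points on those structures. How high is the barrier at the geometry's own level? What does each of the other two levels make of it? And how exactly does each differ from the first?

For the energies a convention is needed: what follows is electronic energy at B3LYP-D3(BJ)/def2-SVP in the gas phase wherever nothing else is named, with each barrier counted from the reactant at its lowest located minimum. For the barriers, keeping the structures of the saddle point and of the minima on both sides as B3LYP-D3(BJ)/def2-SVP gave them, the barrier in electronic energy above the reactant at its lowest located minimum in the gas phase is 27.9 kcal/mol at B3LYP-D3(BJ)/def2-SVP, 26.1 kcal/mol at B3LYP-D3(BJ)/6-31G(d) and 29.7 kcal/mol at PBE0-D3(BJ)/def2-SVP.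

The reaction energies are taken in the same sequence of levels. The geometry's own level yields a reaction energy of -17.8 kcal/mol in electronic energy between the separate, relaxed molecules of the two sides at B3LYP-D3(BJ)/def2-SVP in the gas phase. With the other basis set the calculation finds a reaction energy of -18.6 kcal/mol in electronic energy between the separate, relaxed molecules of the two sides at B3LYP-D3(BJ)/6-31G(d)//B3LYP-D3(BJ)/def2-SVP in the gas phase. The third level returns a reaction energy of -19.4 kcal/mol in electronic energy between the separate, relaxed molecules of the two sides at PBE0-D3(BJ)/def2-SVP//B3LYP-D3(BJ)/def2-SVP in the gas phase.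

The shifts of the barrier remain. For the exchange of basis set, in electronic energy in the gas phase, the change from B3LYP-D3(BJ)/def2-SVP to B3LYP-D3(BJ)/6-31G(d)//B3LYP-D3(BJ)/def2-SVP lowers the barrier, counted from the reactant at its lowest located minimum, by 1.8 kcal/mol. For the third level, in electronic energy in the gas phase, the change from B3LYP-D3(BJ)/def2-SVP to PBE0-D3(BJ)/def2-SVP//B3LYP-D3(BJ)/def2-SVP raises the barrier, counted from the reactant at its lowest located minimum, by 1.8 kcal/mol.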